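The bonds to make and break in `CC(C)(C)[CH:1]=[N+:9]=[N-:5].CC(=O)[C:8]#[CH:7]>>CC(=O)[C:8]1=[CH:7][N:5]=[N:9][C@H:1]1C(C)(C)C` are these: C1-C8 and N5-C7 form, C1-N9 drops to a single bond, and C8-C7 drops to a double bond. No bond breaks outright. The first reactant is a diazo compound. Its C1 carries a tert-butyl group and one hydrogen and is drawn with a double bond to N9; N9 bears a formal positive charge, and the terminal N5 bears a formal negative charge. The second reactant is an alkyne, with C8-C7 drawn as a triple bond. C7 carries one hydrogen, and C8 carries an acetyl group. The chain of C1, N9 and N5 contributes three atoms and the pair C7 and C8 contributes two, so the product is a five-membered ring. Read around that ring, the atoms run C1, N9, N5, C7, C8 and back to C1. C1 joins C8, the carbon with the acetyl group, and N5 joins C7, the carbon with the hydrogen. The formal charges on N9 and N5 have no counterpart in the product, which is neutral at every atom as drawn. C1 is a stereocentre in the product, bearing hydrogen, the tert-butyl group, C8 and N9. At the saddle point the reacting atoms form a ring of five atoms. The question now is the height of the barrier to that saddle point.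

Each number in a solvent rests on single points at the gas-phase geometries, in electronic energy at B3LYP-D3(BJ)/def2-SVP, and is set against the gas phase; the barrier is counted from the complex of the two partners; up to 0.5 kcal/mol counts as about the same. For this cycloaddition the calculation finds a barrier of 12.5 kcal/mol in the gas phase. C1-C8 and N5-C7 are the two new bonds at this saddle point. In the conductor-like model acetonitrile lowers the barrier by 0.2 kcal/mol and toluene lowers it by 0.1 kcal/mol: both count as about the same as in the gas phase. In SMD acetonitrile lowers the barrier by 0.2 kcal/mol and toluene leaves it unchanged to the tenth of a kcal/mol: both count as about the same as in the gas phase. The acetyl group on C8 and the tert-butyl group on C1 stay attached through the step. Which of the two continuum models is used, the conductor-like one or SMD, moves the barrier by no more than 0.5 kcal/mol for either solvent. The hydrogen on C7 stays on C7, and the hydrogen on C1 stays on C1. By charge is meant the IAO charge. The labelled atoms are C1, N9 and N5 of the diazo compound and C7 and C8 of the alkyne; at them C1-C8 and N5-C7 form, C1-N9 drops to a single bond and C8-C7 drops to a double bond. The labelled atoms bear 0.21 e less charge, whatever its sign, at the transition state than at the reactant end of the path. Of every 100 steps computed alike whose labelled atoms bear over 0.10 e less charge, signs aside, at the transition state, acetonitrile in the conductor-like model lowers the barrier in 31, leaves it about the same in 35 and raises it in 34: this step is one of the 35 with about the same barrier; in SMD acetonitrile leaves this step's barrier about the same.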